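A: Here are the drawn structures: `C1C(CC1)[C@H]1N(C[C:2]#[CH:7])CCc2ccccc12.c1cc(ccc1[N:3]=[N+:6]=[N-:5])OC>>C1CN(C[c:2]2[n:3]([n:6][n:5][cH:7]2)-c2ccc(cc2)OC)[C@H](C2CCC2)c2ccccc21`. The substrate carries its triple bond, C7-C2, on a methylene group attached to the ring nitrogen, and C7 bears hydrogen. In the anisyl azide, N3 sits on the aryl ring, N6 is the central nitrogen and N5 the terminal one.

B: Which new bonds does the drawing ask for?

A: Two bonds form, C7-N5 and C2-N3. Read left to right, the step is a cycloaddition of an azide to a terminal alkyne that gives the 1,5-triazole.

B: What would somebody with only these drawings say about the barrier?

A: The forecaster had the structures, the bonds that change, the method and the questions, and no number. The forecaster judged the alkyne to be essentially unactivated. The para-methoxy group should change little for such a non-polar partner. The barrier should stay close to that of simple azide and alkyne pairs, largely as the cost of bending both partners. Joining the two substituted atoms, N3 and C2, should add a little more.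

B: And the distances of the two new contacts at the transition state?

A: The forecaster expected C7-N5 to be the shorter contact. It reasoned that the terminal azide nitrogen would carry greater nucleophilic character (a mistake, since the nucleophilic end of an azide is the substituted nitrogen) and would meet the bare alkyne terminus. Repulsion between the aryl group and the aminomethyl group should keep C2-N3 considerably longer.

B: How high is the barrier in the calculation?

A: The source of both geometries and energies is a neural network potential named OrbMol v2. The potential aims to copy ωB97M-V with def2-TZVPD. Energies and geometries both include a correction from a small network taught on similar steps at the potential's target DFT level. Energies are gas-phase electronic energy, measured from the complex of both partners. The calculation shows a 23.4 kcal/mol barrier. The blind guess of 21.0 kcal/mol for the barrier lies 2.4 kcal/mol under the calculated value. Just one starting conformer and arrangement of the partners was followed.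

B: And the energy balance of the whole step?

A: The balance comes to a -68.2 kcal/mol reaction energy between the path's two minima.

B: What do the two new bonds look like in the product?

A: The optimised product has a C7-N5 distance of 1.36 Å in the path's last minimum and a C2-N3 distance of 1.36 Å at the end of the path.

B: Now the saddle point. What has become of the bonds drawn in the reactants?

A: Wiberg bond orders and charges were computed with GFN2-xTB. The alkyne and azide bonds there show a bond order of 2.57 for C7-C2 in the transition structure, a bond order of 1.44 for N3-N6 and a bond order of 2.04 for N6-N5.

B: How far have the new bonds come in that structure?

A: Their values are a bond order of 0.31 for C7-N5 and a bond order of 0.22 for C2-N3.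

B: And the distances themselves, taking the terminal carbon to begin with?

A: The optimised saddle point has C7-N5 measuring 2.07 Å at the transition state. The forecast of 2.00 Å for C7-N5 is 0.07 Å shorter than the calculated value.

B: What about the contact at the aryl-bearing nitrogen?

A: There the structure has C2-N3 at 2.21 Å in the transition structure. The forecast of 2.27 Å for C2-N3 is 0.06 Å longer than the calculated value.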